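`C[C:4](C)=[O+:1][O-:2].CCOC(=O)C1([SH:6])CC1`

Two bonds have to be made, C4-S6 and O2-H6, and one has to be broken, S6-H6, in the reaction `C[C:4](C)=[O+:1][O-:2].CCOC(=O)C1([SH:6])CC1>>CCOC(=O)C1([S:6][C:4](C)(C)[O:1][OH:2])CC1`. The step drawn here, read from left to right, is an addition of the S-H bond of a single thiol molecule across a carbonyl oxide, computed in the gas phase.

The reactant side holds two separate molecules. The carbonyl oxide `C[C:4](C)=[O+:1][O-:2]` has C4 as its central carbon, carrying two methyl groups and joined to O1 by a double bond. O1 bears the formal positive charge and is bonded to the terminal oxygen O2, which bears the formal negative charge. The thiol `CCOC(=O)C1([SH:6])CC1` is built on a ring of three carbons. Its sulfur S6 carries H6, and the ring carbon bonded to S6 also holds the ethyl ester group.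

The product side holds one molecule, `CCOC(=O)C1([S:6][C:4](C)(C)[O:1][OH:2])CC1`. The new bond C4-S6 links the two reactants, and C4-O1 drops to a single bond. C4 now has four single bonds, to S6, O1 and the two methyl groups. The former H6 stands on O2, the end of a hydroperoxide group attached to C4 through O1, and the formal charges of O1 and O2 are gone. S6 ends as a sulfide sulfur, bonded to the ring carbon and to C4.

The class is one in which two molecules become one; the two reaction energies told here are taken between the separate, relaxed molecules of the two sides, as the product side's energy less the reactant side's; the level is B3LYP-D3(BJ)/def2-SVP in the gas phase, for geometries and harmonic frequencies too; free energies are for ideal gases at 298.15 K, each species at 1 atm; the entropy term of a correction is minus that temperature times the change of entropy, so a loss of entropy gives it a plus sign. This step has an electronic reaction energy of -43.6 kcal/mol; in free energy it stands at -25.2 kcal/mol: a correction of +18.4 kcal/mol. One molecule is left where two moved and turned freely, their lost motion now vibration: the entropy term alone comes to +14.3 kcal/mol; the rest of the correction, +4.1 kcal/mol, is zero-point energy and thermal enthalpy. Whatever the class, over 30,148 computed steps in which two molecules become one, the largest with 28 non-hydrogen atoms, the corrections have their median at +18.1 kcal/mol; +16.0 kcal/mol to +19.8 kcal/mol holds four in five; for a similar step of a class not counted here the rule by the count of molecules says: add 18.1 kcal/mol to its electronic reaction energy; margin 2.1 kcal/mol. That count is mostly of cycloadditions, though, and a whole class of any kind can lie outside its margin, often at about 15 kcal/mol. +17.8 kcal/mol is the median correction of 92 counted steps of this one class; four in five of them lie from +17.0 kcal/mol to +19.1 kcal/mol; the step told here stands inside that range. The reaction energy in free energy of a further step of this class is estimated as its electronic reaction energy plus 17.8 kcal/mol, the margin being 1.3 kcal/mol (how far that range reaches from its median: at least four in five of the counted steps stay within that margin); what the margin covers is the correction's spread, not the error of a reaction energy. On this step the rule by the count of molecules gives -25.5 kcal/mol against -25.2 kcal/mol computed: 0.3 kcal/mol apart, inside the count's margin of 2.1 kcal/mol. By the class's rule the estimate is -43.6 kcal/mol plus 17.8 kcal/mol, or -25.8 kcal/mol: a gap of 0.6 kcal/mol to the computed -25.2 kcal/mol, inside that rule's margin of 1.3 kcal/mol; on this step the rule by the count of molecules is the closer of the two.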